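`Cl[C:7]#[N+:1][O-:6].CC(C)(C)[C:5](c1ncco1)=[S:3]>>CC(C)(C)[C@:5]1(c2ncco2)[O:6][N:1]=[C:7](Cl)[S:3]1`

`Cl[C:7]#[N+:1][O-:6].CC[C:5](C(C)(C)C)=[S:3]>>CC[C@:5]1(C(C)(C)C)[O:6][N:1]=[C:7](Cl)[S:3]1`

The pair shown is made of two reactions of a single class: each time, from left to right as drawn, a 1,3-dipolar cycloaddition of a nitrile oxide to a thiocarbonyl group.

Same in both, the oxazol-2-yl member and the ethyl member: the left-hand side is two separate molecules, and one of them is the identical nitrile oxide, chlorine on C7, a triple bond C7-N1, then O6 on N1, with a formal plus charge on N1 and a formal minus charge on O6. The other molecule is a thiocarbonyl compound, S3 double-bonded to C5, and C5 also carries a tert-butyl group. The right-hand side is one molecule built around a five-membered ring that runs C5, O6, N1, C7, S3 and back to C5.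

Two new bonds exist on the right that the left lacks: C7-S3 and O6-C5. No link between labelled atoms is gone outright. S3-C5 drops to a single bond, C7-N1 is drawn double on the right, and the formal charges on N1 and O6 are gone.

The one group changed is the second substituent on C5: an oxazole ring attached through its carbon between ring nitrogen and ring oxygen in the oxazol-2-yl member, an ethyl group attached through its methylene carbon in the ethyl member. It sits directly on an atom whose bonds change, on both sides: on the thiocarbonyl carbon on the left, and on the ring carbon bonded to O6 and S3 on the right.

What is compared throughout is the reaction energy at B3LYP-D3(BJ)/def2-SVP in the gas phase; reactants and products keep the structures optimised at B3LYP-D3(BJ)/def2-SVP, where their harmonic frequencies are computed as well; reaction energies are ranked with their signs, the more negative being the lower, and not ranked at 1.0 kcal/mol or less apart; for both members the reaction energy is taken between the separate, relaxed molecules of the two sides, right-hand side less left-hand side; the conditions behind a free energy are an ideal gas at 1 atm for each molecule, and 298.15 K; where two molecules become one, the free motion of two is traded for vibration in one, and the entropy so lost puts the reaction energy in free energy above the electronic one.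

The oxazol-2-yl member's reaction energy in electronic energy amounts to -45.6 kcal/mol, the ethyl member's to -50.7 kcal/mol; the ethyl member's reaction energy is the lower of the two, by 5.1 kcal/mol.

In free energy, -28.6 kcal/mol is computed as the reaction energy of the oxazol-2-yl member, -33.2 kcal/mol as that of the ethyl member; the ethyl member's reaction energy is the lower of the two, by 4.6 kcal/mol.

The difference, the ethyl member's reaction energy less the oxazol-2-yl member's, is itself a reaction energy: that of a formal exchange, the ethyl member's reaction run forwards and the oxazol-2-yl member's run backwards.

Between electronic energy and free energy the shifts in reaction energy are +17.0 kcal/mol for the oxazol-2-yl member, +17.5 kcal/mol for the ethyl member: the difference goes from -5.1 kcal/mol to -4.6 kcal/mol, a change of 0.5 kcal/mol.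

In this class, where 83 pairs of 59 reactions are counted, 0.8 kcal/mol is the median size of a difference's change, 16.4 kcal/mol that of a reaction energy's shift; in eight pairs out of ten the change is 1.0 kcal/mol or less; for the 55 pairs that can be ranked in electronic energy, the ranking in free energy is the same in 53, reversed in none and too close to call in 2; the pairs counted for the class include this pair.

For a pair of the class that was not counted, no correction is applied: the difference in electronic energy is taken over in free energy, and eight times out of ten that misses by 1.0 kcal/mol or less; in 53 of the 55 ranked pairs the lower member stays the same; one reaction energy alone shifts by 16.4 kcal/mol in the median, at least double the 0.8 kcal/mol of a difference; what is measured is the change of the kind of energy, not the error of the harmonic treatment.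

In this pair the difference changes by 0.5 kcal/mol, within the rule's 1.0 kcal/mol; and the ethyl member keeps the lower reaction energy from electronic energy to free energy.

How often such an estimate holds was counted on some computed cases of the class; for further cases it may hold less often.

With the geometries unchanged, a better level, ωB97M-V/def2-TZVP, gives electronic reaction energies of -54.8 kcal/mol for the oxazol-2-yl member and -57.9 kcal/mol for the ethyl member.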